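What exactly do people mean by "the barrier" of this step, when one saddle point can be quoted as several different numbers?

Let us begin with the drawing, because every number belongs to a particular pair of structures: `C[CH:9]=[N+:4]=[N-:8].COC(OC)[C:2]#[C:3]C>>COC(OC)[C:2]1=[C:3](C)[C@H:9](C)[N:4]=[N:8]1`. On the left, C9 carries a methyl group and one hydrogen and is bonded to N4, the central nitrogen of the diazo unit, with N8 at the end of the chain. In the alkyne, C2 bears a carbon with two methoxy groups on it, and C3 bears a methyl group. Two bonds form, C9-C3 and N8-C2, and these close a ring of five atoms. C9-N4 drops to a single bond, and the product has a double bond between C2 and C3.

As drawn, from left to right, this step is a 1,3-dipolar cycloaddition of a diazo compound to an alkyne.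

Now to your question. How high is the pass between those two ends? From which starting point is it counted, and at which level of theory? Does a surrounding medium move it?

To put any number on it we need a convention: unless something else is named, an energy here is an electronic energy at ωB97M-V/def2-TZVP on geometries from B3LYP-D3(BJ)/def2-SVP in the gas phase and a barrier is counted from the separated molecules. On that convention, the calculation gives this step a barrier of 13.7 kcal/mol at ωB97M-V/def2-TZVP//B3LYP-D3(BJ)/def2-SVP in the gas phase, in electronic energy, above the separated molecules.

The reactant end of the path holds a minimum of its own, the complex of the two partners. For that starting point the calculation finds a barrier of 20.2 kcal/mol at ωB97M-V/def2-TZVP//B3LYP-D3(BJ)/def2-SVP in the gas phase, in electronic energy, above the complex of the two partners. Both numbers belong to one saddle point. How far apart do the two zeros lie at the level of the geometries? In the calculation, counted from the complex of the two partners the barrier in electronic energy at B3LYP-D3(BJ)/def2-SVP in the gas phase is 8.7 kcal/mol higher than counted from the separated molecules. The depth of the complex is no sharp number here: in a double-zeta basis close partners borrow each other's basis functions, and that lowers both the complex and the transition state by a few kcal/mol against the separated molecules.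

Now hold the structures in place, return to the separated molecules as the zero, and change the level of theory. Side by side, one set of structures, the saddle point and the minima on both sides as optimised at B3LYP-D3(BJ)/def2-SVP, gives a barrier in electronic energy above the separated molecules in the gas phase of 10.6 kcal/mol at B3LYP-D3(BJ)/def2-SVP, 16.7 kcal/mol at B3LYP/6-31G(d), 10.3 kcal/mol at PBE0-D3(BJ)/def2-SVP, 16.2 kcal/mol at ωB97X-D/def2-TZVP and 13.7 kcal/mol at ωB97M-V/def2-TZVP. Each of these can be set against the level of the geometries. To begin with, in electronic energy in the gas phase, the change from B3LYP-D3(BJ)/def2-SVP to B3LYP/6-31G(d)//B3LYP-D3(BJ)/def2-SVP raises the barrier, counted from the separated molecules, by 6.1 kcal/mol. Next, in electronic energy in the gas phase, the change from B3LYP-D3(BJ)/def2-SVP to ωB97X-D/def2-TZVP//B3LYP-D3(BJ)/def2-SVP raises the barrier, counted from the separated molecules, by 5.6 kcal/mol. Turning to the third level, in electronic energy in the gas phase, the change from B3LYP-D3(BJ)/def2-SVP to PBE0-D3(BJ)/def2-SVP//B3LYP-D3(BJ)/def2-SVP moves the barrier, counted from the separated molecules, by 0.3 kcal/mol: the two values count as about the same.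

Where does the barrier go when a continuum medium surrounds the molecules? For the first solvent, going from the gas phase to a conductor-like polarizable continuum model of acetonitrile at B3LYP-D3(BJ)/def2-SVP, in electronic energy, moves the barrier, counted from the separated molecules, by 0.5 kcal/mol: the two values count as about the same, and going from the gas phase to the SMD (solvation model based on density) continuum model of acetonitrile at B3LYP-D3(BJ)/def2-SVP, in electronic energy, moves the barrier, counted from the separated molecules, by 0.5 kcal/mol: the two values count as about the same. For the second solvent, going from the gas phase to a conductor-like polarizable continuum model of toluene at B3LYP-D3(BJ)/def2-SVP, in electronic energy, moves the barrier, counted from the separated molecules, by 0.4 kcal/mol: the two values count as about the same, and going from the gas phase to the SMD (solvation model based on density) continuum model of toluene at B3LYP-D3(BJ)/def2-SVP, in electronic energy, moves the barrier, counted from the separated molecules, by 0.7 kcal/mol: the two values count as about the same.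

Where does the step lead, once the ring has closed? The step shows a -52.8 kcal/mol reaction energy at ωB97M-V/def2-TZVP//B3LYP-D3(BJ)/def2-SVP in the gas phase, in electronic energy, between the minima at the two ends of the path. The calculation also gives a -48.0 kcal/mol reaction energy at B3LYP-D3(BJ)/def2-SVP in the gas phase, in electronic energy, between the minima at the two ends of the path.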